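`C[C:1](=[O:4])/[CH:3]=[CH:7]/O`

A methyl group sits on C1 and a hydroxyl group on C7 in the step drawn as `C[C:1](=[O:4])/[CH:3]=[CH:7]/O>>C[C:1]1=[CH:3][C@@H:7](O)[O:4]1`. A class here gathers steps in which the same bonds change; in this step a carbon-oxygen bond forms, a carbon-carbon single bond becomes a double bond, a carbon-carbon double bond becomes a single bond and a carbon-oxygen double bond becomes a single bond; its fellow members are steps that start from one molecule, from a public data set, recomputed here. For the class it counts which bonds change and which of them share an atom, nothing else in the molecule; no member has more than 9 non-hydrogen atoms. The reactant is an open chain of four carbons: the methyl carbon, the ketone carbon C1 with its oxygen O4, and the alkene carbons C3 and C7, each with one hydrogen. The alkene is drawn trans, with C1 and the hydroxyl group on opposite sides of the double bond. O4 and C7 are three bonds apart, linked through C1 and C3. C7-O4 forms, a new bond from the ketone oxygen to the carbon that carries the hydroxyl group. C7-C3 drops to a single bond, C1-C3 rises to a double bond and C1-O4 drops to a single bond. At the saddle point the reacting atoms form a ring of four atoms. The product `C[C:1]1=[CH:3][C@@H:7](O)[O:4]1` is a four-membered ring of three carbons and one oxygen. In it O4 is an ether oxygen between C1 and C7, C1 carries the methyl group on the ring's double bond, and C7 is a saturated ring carbon with a hydroxyl group and a hydrogen, a stereocentre as drawn. On geometries from B3LYP-D3(BJ)/def2-SVP throughout: electronic energies in the gas phase, with barriers from the minimum at the reactant end of the path. At B3LYP-D3(BJ)/def2-SVP this step's barrier is 39.7 kcal/mol, at ωB97M-V/def2-TZVP 38.2 kcal/mol: a move by -1.5 kcal/mol. That move has a median of -2.1 kcal/mol in its class (123 steps computed alike) and runs from -4.3 kcal/mol to -0.6 kcal/mol in eight of ten: this step lies inside that span. The class moves by -2.1 kcal/mol in the median, by less than its allowance; on a single step the median may help or not; for a next step computed alike expect the barrier at ωB97M-V/def2-TZVP within 2.2 kcal/mol of its barrier at B3LYP-D3(BJ)/def2-SVP plus the class's median: eight of ten or more of the counted steps lay inside. This step's own barriers, 39.7 kcal/mol at B3LYP-D3(BJ)/def2-SVP and 38.2 kcal/mol at ωB97M-V/def2-TZVP, differ by 1.5 kcal/mol; adding the median gives 37.6 kcal/mol and leaves 0.6 kcal/mol: within the allowance. This step belongs to the 123 steps counted.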